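On the left of `C/[CH:11]=[CH:7]/[CH2:6][O:8][c:4]1cc[c:9](C(=O)C(F)(F)F)[cH:5][cH:3]1>>C[C@@H:11]([CH:7]=[CH2:6])[C@H:3]1[C:4](=[O:8])C=C[C:9](C(=O)C(F)(F)F)=[CH:5]1`, C11 carries a methyl group and stands in a double bond to C7. C7 is joined to C6, the methylene carbon on O8. O8 links this chain to C4 of a six-membered carbon ring. Next to C4 lies C3, a ring carbon that bears only hydrogen, and C5 is the other ring neighbour of C3. C9, the ring carbon opposite C4, bears the trifluoroacetyl group.

To reach the right side, C3-C11 forms and O8-C6 breaks. C4-O8 rises to a double bond, C6-C7 rises to a double bond, and C7-C11 drops to a single bond. In the ring, C3-C4 and C3-C5 each drop to a single bond, and C5-C9 rises to a double bond. On the right, C4 is a ring carbonyl carbon, and C11 carries the methyl group, C7 and C3.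

The step drawn here, read from left to right, is a Claisen-type [3,3]-sigmatropic rearrangement of an allyl vinyl or allyl aryl ether, sulfide or amine.

The saddle point and the minima on both sides were optimised at B3LYP-D3(BJ)/def2-SVP, gas phase; every other level named below is a single point on those structures. At the saddle point, C3, C4, O8, C6, C7 and C11 form a ring with the shape of a boat: these six atoms lie roughly as in the boat form of cyclohexane. How high is the barrier at the level of the optimisation? What does each other level give on the same structures, and how far does each number stand from the first?

Throughout, the level is B3LYP-D3(BJ)/def2-SVP in the gas phase, the energies are given in electronic energy and a barrier is counted from the reactant at its lowest located minimum, unless something else is named. For the optimised structures themselves, the calculation arrives at a barrier of 35.2 kcal/mol above the reactant at its lowest located minimum, in electronic energy at B3LYP-D3(BJ)/def2-SVP in the gas phase. The first single point yields a barrier of 39.7 kcal/mol above the reactant at its lowest located minimum, in electronic energy at B3LYP/6-31G(d)//B3LYP-D3(BJ)/def2-SVP in the gas phase. The second comes to a barrier of 44.0 kcal/mol above the reactant at its lowest located minimum, in electronic energy at M06-2X/def2-TZVP//B3LYP-D3(BJ)/def2-SVP in the gas phase. The third yields a barrier of 40.1 kcal/mol above the reactant at its lowest located minimum, in electronic energy at ωB97X-D/6-311+G(d,p)//B3LYP-D3(BJ)/def2-SVP in the gas phase.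

The product end of the path carries its own number in each case. The optimised structures have a reaction energy of 15.6 kcal/mol between the reactant and the product, each at its lowest located minimum, in electronic energy at B3LYP-D3(BJ)/def2-SVP in the gas phase. The first single point yields a reaction energy of 18.0 kcal/mol between the reactant and the product, each at its lowest located minimum, in electronic energy at B3LYP/6-31G(d)//B3LYP-D3(BJ)/def2-SVP in the gas phase. The second comes to a reaction energy of 16.9 kcal/mol between the reactant and the product, each at its lowest located minimum, in electronic energy at M06-2X/def2-TZVP//B3LYP-D3(BJ)/def2-SVP in the gas phase. The third yields a reaction energy of 11.4 kcal/mol between the reactant and the product, each at its lowest located minimum, in electronic energy at ωB97X-D/6-311+G(d,p)//B3LYP-D3(BJ)/def2-SVP in the gas phase.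

The shifts of the barrier come in the same order of levels. Going from B3LYP-D3(BJ)/def2-SVP to B3LYP/6-31G(d)//B3LYP-D3(BJ)/def2-SVP, in electronic energy in the gas phase, raises the barrier, counted from the reactant at its lowest located minimum, by 4.5 kcal/mol. Next, going from B3LYP-D3(BJ)/def2-SVP to M06-2X/def2-TZVP//B3LYP-D3(BJ)/def2-SVP, in electronic energy in the gas phase, raises the barrier, counted from the reactant at its lowest located minimum, by 8.8 kcal/mol. Finally, going from B3LYP-D3(BJ)/def2-SVP to ωB97X-D/6-311+G(d,p)//B3LYP-D3(BJ)/def2-SVP, in electronic energy in the gas phase, raises the barrier, counted from the reactant at its lowest located minimum, by 4.9 kcal/mol.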